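`C[C:4](=[S:2])[O:5][c:3]1ccc(-c2c(F)c(F)c(F)c(F)c2F)cc1>>C[C:4]([S:2][c:3]1ccc(-c2c(F)c(F)c(F)c(F)c2F)cc1)=[O:5]`

`C[C:4](=[S:2])[O:5][c:3]1ccc(C2CC2)cc1>>C[C:4]([S:2][c:3]1ccc(C2CC2)cc1)=[O:5]`

As drawn, from left to right, either reaction is a 1,3 shift of an aryl group from oxygen to sulfur in O-aryl thiono compounds.

The single change between the two structures is one group on the central benzene ring: a pentafluorophenyl ring in the pentafluorophenyl member, a cyclopropyl ring in the cyclopropyl member. The pentafluorophenyl ring is a six-membered aromatic ring with fluorine on each of its five free carbons, and the cyclopropyl ring is a three-membered carbon ring; each is joined to the benzene ring by a single carbon-carbon bond. Each reactant is an aryl ester of thioacetic acid with sulfur in the thiocarbonyl position: C4 carries a methyl group, a double bond to S2 and a single bond to O5, and O5 is joined to C3 of the benzene ring. The changed group stands on the ring carbon opposite C3, three ring bonds away from it. Neither that carbon nor its two ring neighbours gains or loses a bond. In both reactions the new bond C3-S2 forms and C3-O5 breaks. O5-C4 rises to a double bond and C4-S2 drops to a single bond. Each product is an aryl thioester of acetic acid, with the substituted benzene ring on sulfur and the methyl group still on the carbonyl carbon.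

The zero of both barriers is the reactant at its lowest located minimum; the geometries come from B3LYP-D3(BJ)/def2-SVP for both kinds of energy, the harmonic frequencies from the same level; two barriers that lie 1.0 kcal/mol or less apart count as too close to call; all barriers here come from one level, B3LYP-D3(BJ)/def2-SVP, in the gas phase; 298.15 K and 1 atm, ideal gas, are the conditions of the free energies.

The pentafluorophenyl member comes to a barrier of 40.8 kcal/mol in electronic energy, the cyclopropyl member to one of 42.7 kcal/mol; the pentafluorophenyl member's is the lower by 1.9 kcal/mol.

The pentafluorophenyl member's barrier stands at 39.6 kcal/mol and the cyclopropyl member's at 41.6 kcal/mol in free energy: the pentafluorophenyl member has the lower barrier, by 2.0 kcal/mol.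

With the change of the kind of energy the pentafluorophenyl member's barrier moves by -1.2 kcal/mol and the cyclopropyl member's by -1.1 kcal/mol; the cyclopropyl member's barrier less the pentafluorophenyl member's makes a gap of +1.9 kcal/mol before the change and of +2.0 kcal/mol after, a move of 0.1 kcal/mol.

With 43 pairs of 48 reactions of this class counted, the median size of a barrier's move is 1.2 kcal/mol, that of a gap's move 0.3 kcal/mol; 0.5 kcal/mol or less is the move of eight gaps in ten; where the gap is called in electronic energy, in 13 pairs, the order holds in free energy in 12, turns in none and is too close to call in 1; this pair is among those counted.

When a further pair of the class is taken up, what the gap is in electronic energy serves as the estimate in free energy, and eight of ten stay within 0.5 kcal/mol of that; the barriers themselves move at least twice as far: 1.2 kcal/mol in the median against 0.3 kcal/mol; the 0.5 kcal/mol comes from the spread of the gaps' moves and says nothing of the error of the harmonic treatment.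

This pair's own move of the gap, 0.1 kcal/mol, lies within the 0.5 kcal/mol that covers eight cases of ten; the pair's order holds: the pentafluorophenyl member has the lower barrier in electronic energy and in free energy.

How often such an estimate holds was counted on some computed cases of the class; for further cases it may hold less often.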